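`Cl[C:2]1=[CH:5][C@@H:1](c2ccccc2)[N:3]=[N:6][CH2:4]1`

One position changes in this series, C2, and four groups are tried on it: chloro, propanoyl, fluoro and formyl. Each group stands on the same carbon of the same ring. What happens to that ring, and how high does the barrier stand from one group to the next?

What do all four members share? Take the chloro member, `ClC1=C[C@@H](c2ccccc2)N=NC1`, whose whole reaction is `Cl[C:2]1=[CH:5][C@@H:1](c2ccccc2)[N:3]=[N:6][CH2:4]1>>Cl[C:2](/[CH:5]=[CH:1]/c1ccccc1)=[CH2:4].[N:3]#[N:6]`. The propanoyl member is `CCC(=O)C1=C[C@@H](c2ccccc2)N=NC1`, the fluoro member `FC1=C[C@@H](c2ccccc2)N=NC1` and the formyl member `O=CC1=C[C@H](c2ccccc2)N=NC1`. Each of these is a six-membered ring that holds two neighbouring nitrogen atoms joined by a double bond, a carbon-carbon double bond, a methylene carbon and a carbon that bears a phenyl group.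

Which bonds change? The ring opens at both nitrogen atoms: C1-N3 breaks, and C4-N6 breaks. N6-N3 rises to a triple bond, and the two nitrogen atoms leave as `N#N`. Among the four ring carbons, C1-C5 rises to a double bond, C2-C4 rises to a double bond, and C5-C2 drops to a single bond. The carbon chain that remains is a diene, in the chloro member `[CH2:4]=[C:2](Cl)/[CH:5]=[CH:1]/c1ccccc1`, with the phenyl group on C1 and the varied group on C2.

Where does the varied group sit relative to all this? C2 carries no bond to nitrogen. It is one end of the ring's carbon-carbon double bond, joined to C5 on one side and to C4 on the other. C4 is the methylene carbon bonded to N6, so the group stands one bond away from a carbon that loses nitrogen. C1 is the carbon with the phenyl group, bonded to N3 and reached from C2 through C5. In the diene, C2 is an inner carbon, bonded to both C4 and C5.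

How do the members group as drawn? The atom that C2 holds is a halogen in the chloro and fluoro members, and the two differ in which halogen it is. In the propanoyl and formyl members that atom is the carbon of a carbonyl, whose double bond to oxygen stands right next to the double bond of the ring. These two differ in what else the carbonyl carbon holds: an ethyl group in the propanoyl member, a hydrogen in the formyl member. That makes two pairs. Do the barriers part along those same lines?

Energies are given in electronic energy at ωB97M-V/def2-TZVP//B3LYP-D3(BJ)/def2-SVP in the gas phase, unless something else is named, and a barrier is counted from the reactant at its lowest located minimum. How high, then, is the climb for each member? In rising order of the barrier in electronic energy above the reactant at its lowest located minimum at ωB97M-V/def2-TZVP//B3LYP-D3(BJ)/def2-SVP in the gas phase: the formyl member, 8.4 kcal/mol, and the propanoyl member, 8.7 kcal/mol, about the same; the fluoro member, 10.1 kcal/mol, and the chloro member, 10.2 kcal/mol, about the same. The whole spread comes to a range of 1.8 kcal/mol between the lowest and the highest value of the barrier in electronic energy above the reactant at its lowest located minimum at ωB97M-V/def2-TZVP//B3LYP-D3(BJ)/def2-SVP in the gas phase in the series. Next to it stands a range of 2.8 kcal/mol between the lowest and the highest value of the barrier in electronic energy above the reactant at its lowest located minimum at B3LYP-D3(BJ)/def2-SVP in the gas phase in the series.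

What about the energy of the whole reaction, from ring to diene and nitrogen? In rising order of the reaction energy in electronic energy between the separate, relaxed molecules of the two sides at ωB97M-V/def2-TZVP//B3LYP-D3(BJ)/def2-SVP in the gas phase: the fluoro member, -42.8 kcal/mol; the chloro member, -40.8 kcal/mol; the formyl member, -39.1 kcal/mol; the propanoyl member, -36.8 kcal/mol.

Does the reaction energy go along with the barrier here?

Among the four members, in every pair that differs in both, the lower barrier in electronic energy above the reactant at its lowest located minimum at ωB97M-V/def2-TZVP//B3LYP-D3(BJ)/def2-SVP in the gas phase goes with the higher reaction energy between the separate, relaxed molecules of the two sides.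

The next question concerns the transition state itself. How far have the two breaking bonds stretched there? By bond order is meant the Wiberg bond order in the IAO basis, by charge the IAO charge, at B3LYP-D3(BJ)/def2-SVP. The transition state is early in all four members. The optimised structures have C1-N3 at 1.91 Å at the transition state of the chloro member and C1-N3 at 1.92 Å at the transition state of the propanoyl member. In the remaining two stand C1-N3 at 1.88 Å at the transition state of the fluoro member and C1-N3 at 1.91 Å at the transition state of the formyl member.

And the other breaking bond, on the carbon next to C2? In rising order of the length of C4-N6 at the transition state: the formyl member, 1.62 Å, and the propanoyl member, 1.64 Å, about the same; the chloro member, 1.69 Å, and the fluoro member, 1.72 Å, about the same.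

Does the C4-N6 distance at the transition state go along with the barrier here?

Among the four members, in every pair that differs in both, the lower barrier in electronic energy above the reactant at its lowest located minimum at ωB97M-V/def2-TZVP//B3LYP-D3(BJ)/def2-SVP in the gas phase goes with the shorter C4-N6 distance at the transition state.

The next quantity is the charge on the two carbons that lose nitrogen. What does C1, two bonds from the varied group, carry? The saddle points hold -0.08 e on C1 at the transition state of the chloro member and -0.09 e on C1 at the transition state of the propanoyl member. The other pair of structures holds -0.07 e on C1 at the transition state of the fluoro member and -0.09 e on C1 at the transition state of the formyl member.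

And C4, one bond from the varied group? The calculation has -0.19 e on C4 at the transition state of the propanoyl member and -0.19 e on C4 at the transition state of the formyl member. With a halogen on C2, it has -0.21 e on C4 at the transition state of the chloro member and -0.23 e on C4 at the transition state of the fluoro member.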